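Who sits where in `C[C:6](=O)[O:1]/[C:8](C)=[N:2]/C1CCCC1>>C[C:6](=O)[N:2](C1CCCC1)[C:8](C)=[O:1]`: C6 is the carbonyl carbon of an acetyl group, so it carries a methyl group, a doubly bonded oxygen and O1. O1 is the single oxygen that links this acetyl group to C8. C8 carries a second methyl group and is double-bonded to N2, and N2 bears the cyclopentyl ring. As drawn, from left to right, this step is a Mumm rearrangement.

Start with the bookkeeping. The reactant is one neutral molecule with no formal charges, and the product is an isomer of it: one molecule in, one molecule out, the same atoms on each side. The cyclopentyl ring has five carbons and stays as drawn, and the two methyl groups stay on their carbons too. The action is confined to the four-atom stretch of C6, O1, C8 and N2.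

Now the bonds, read off the two drawings. O1-C6 breaks and N2-C6 forms. O1 and N2 are both attached to C8, so the acetyl group passes between two neighbours of the same carbon. C8-O1 rises to a double bond, and C8-N2 drops to a single bond.

What is new in the product: N2 now bears three carbons, namely C6, C8 and the ring carbon, and O1 is now a carbonyl oxygen on C8. C6 and C8 are now alike as drawn, each a carbonyl carbon with a methyl group, so N2 carries two acetyl groups.

Barriers from the reactant at its lowest located minimum, in electronic energy, in the gas phase, on geometries optimised at B3LYP-D3(BJ)/def2-SVP. Between B3LYP-D3(BJ)/def2-SVP and ωB97M-V/def2-TZVP this step's barrier moves by +2.1 kcal/mol: from 16.5 kcal/mol to 18.6 kcal/mol. Its class, 110 steps computed alike, has a median of +1.9 kcal/mol for that change, with eight of ten from +0.8 kcal/mol to +2.7 kcal/mol: this step lies inside that span. What to allow for on a next step of this class computed alike: 1.1 kcal/mol around the barrier at B3LYP-D3(BJ)/def2-SVP with the class's median added, as in eight of ten or more of these steps. For this step the sum is 18.4 kcal/mol and the barrier at ωB97M-V/def2-TZVP 18.6 kcal/mol: 0.2 kcal/mol apart, within the allowance; with nothing added the two barriers lie 2.1 kcal/mol apart; this step is one of the 110 steps counted.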